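`COC[C@@:8]1(C)[O:5][O:3][O:9][CH2:6]1`

A methyl group and a methoxymethyl group sit on C8, the ring carbon of the reactant that also bears O5 and C6, while C6 is a methylene end bonded to O9: `COC[C@@:8]1(C)[O:5][O:3][O:9][CH2:6]1>>[O+:9]([O-:3])=[CH2:6].COC[C:8](C)=[O:5]`. As drawn, from left to right, this step is a cycloreversion of a primary ozonide to a carbonyl oxide and a carbonyl compound. The reactant `COC[C@:8]1(C)[CH2:6][O:9][O:3][O:5]1` is a five-membered ring of three oxygen atoms in a row and two carbon atoms, and C8 is its one stereocentre. Two ring bonds break: C6-C8 and O3-O5. The carbonyl oxide `[CH2:6]=[O+:9][O-:3]` is an open chain of C6, O9 and O3: C6-O9 rises to a double bond, O9 bears the formal positive charge and O3 the formal negative charge. The carbonyl compound `COC[C:8](C)=[O:5]` is a ketone with C8 as its carbonyl carbon: O5-C8 rises to a double bond, and C8, flanked by the methyl and methoxymethyl groups, is no stereocentre in it. A solvent model enters by single points alone, on the geometries optimised in the gas phase; the level is B3LYP-D3(BJ)/def2-SVP throughout, and the kind of energy is electronic; as its zero a barrier has the reactant at its lowest located minimum. This step's barrier stands at 17.9 kcal/mol in the gas phase and at 14.9 kcal/mol in a conductor-like polarizable continuum model of acetonitrile; the shift with the change of medium is -3.0 kcal/mol. In the class as counted, 32 steps, the shift of the barrier has -3.1 kcal/mol as its median and -3.6 kcal/mol to -2.4 kcal/mol as the span of eight in ten; this step is one of the counted; it lies within that span. For a further step that belongs to this class, take 3.1 kcal/mol off the value in the gas phase, and the result estimates that step's barrier in the conductor-like model of acetonitrile, plus or minus 0.7 kcal/mol, the span's greatest distance from the median; that margin is on the change of medium alone. On the present step 17.9 kcal/mol less 3.1 kcal/mol comes out at 14.8 kcal/mol; computed in the conductor-like model of acetonitrile, the barrier is 14.9 kcal/mol; the gap, 0.1 kcal/mol, lies inside the margin; the barrier in the gas phase, left as it is, lies 3.0 kcal/mol from the value computed in the conductor-like model of acetonitrile.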